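The bonds to be made in `N#C[c:4]1[cH:2][cH:1]o[cH:3]1.O=C1C=C(Br)C(=O)[CH:7]=[CH:8]1>>N#C[C:4]1=[CH:2][C@@H:1]2O[C@H:3]1[C@@H:7]1C(=O)C(Br)=CC(=O)[C@H:8]21` are C1-C8 and C3-C7, and each joins a ring carbon of one molecule to a ring carbon of the other. No bond breaks. C1-C2 and C4-C3 drop to single bonds, C2-C4 rises to a double bond, and C8-C7 drops to a single bond. The cyano group stands on C4. The ring oxygen stays bonded to C1 and C3, so in the product it bridges the two carbons that have taken on new bonds. C7 and C8 are the two hydrogen-bearing carbons of one ring double bond in `O=C1C=CC(=O)C(Br)=C1`, and the bromine stands on the other ring double bond, which the product keeps. The step drawn here, read from left to right, is a Diels-Alder reaction.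

At the saddle point the reacting atoms form a ring of six atoms, and the arrangement is endo, with the rest of the dienophile's ring, the ring that holds C8 and C7, pointing towards the diene's two inner carbons, C2 and C4. This saddle point and the minima on both sides were optimised at B3LYP-D3(BJ)/def2-SVP, and every other level named below is a single point on those geometries. How high does the saddle point stand above the separated molecules at each level? What reaction energy does each level assign to the step? Here the level is B3LYP-D3(BJ)/def2-SVP in the gas phase, energies are told in electronic energy and a barrier is measured from the separated molecules, save where something else is named. Across the six levels, the barrier in electronic energy above the separated molecules in the gas phase, always with the saddle point and the minima on both sides as optimised at B3LYP-D3(BJ)/def2-SVP, comes to 13.3 kcal/mol at B3LYP-D3(BJ)/def2-SVP, 24.9 kcal/mol at B3LYP/6-31G(d), 17.5 kcal/mol at B3LYP-D3(BJ)/def2-TZVP, 17.4 kcal/mol at M06-2X/def2-TZVP, 16.5 kcal/mol at ωB97M-V/def2-TZVP and 18.9 kcal/mol at ωB97X-D/def2-TZVP.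

Now the reaction energies. The level of the optimisation yields a -6.7 kcal/mol reaction energy at B3LYP-D3(BJ)/def2-SVP in the gas phase, in electronic energy, between the separate, relaxed molecules of the two sides. The first of the single points brings a 2.8 kcal/mol reaction energy at B3LYP/6-31G(d)//B3LYP-D3(BJ)/def2-SVP in the gas phase, in electronic energy, between the separate, relaxed molecules of the two sides. The second brings a -1.7 kcal/mol reaction energy at B3LYP-D3(BJ)/def2-TZVP//B3LYP-D3(BJ)/def2-SVP in the gas phase, in electronic energy, between the separate, relaxed molecules of the two sides. Then comes a -6.4 kcal/mol reaction energy at M06-2X/def2-TZVP//B3LYP-D3(BJ)/def2-SVP in the gas phase, in electronic energy, between the separate, relaxed molecules of the two sides. The remaining two single points supply a -10.8 kcal/mol reaction energy at ωB97M-V/def2-TZVP//B3LYP-D3(BJ)/def2-SVP in the gas phase, in electronic energy, between the separate, relaxed molecules of the two sides and a -8.1 kcal/mol reaction energy at ωB97X-D/def2-TZVP//B3LYP-D3(BJ)/def2-SVP in the gas phase, in electronic energy, between the separate, relaxed molecules of the two sides.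

Each barrier can now be set against the value at the level where the geometry was found, in the same order of levels. For the first single point, in electronic energy in the gas phase, the change from B3LYP-D3(BJ)/def2-SVP to B3LYP/6-31G(d)//B3LYP-D3(BJ)/def2-SVP raises the barrier, counted from the separated molecules, by 11.6 kcal/mol. For the second, in electronic energy in the gas phase, the change from B3LYP-D3(BJ)/def2-SVP to B3LYP-D3(BJ)/def2-TZVP//B3LYP-D3(BJ)/def2-SVP raises the barrier, counted from the separated molecules, by 4.2 kcal/mol. For the third, in electronic energy in the gas phase, the change from B3LYP-D3(BJ)/def2-SVP to M06-2X/def2-TZVP//B3LYP-D3(BJ)/def2-SVP raises the barrier, counted from the separated molecules, by 4.1 kcal/mol. For the fourth, in electronic energy in the gas phase, the change from B3LYP-D3(BJ)/def2-SVP to ωB97M-V/def2-TZVP//B3LYP-D3(BJ)/def2-SVP raises the barrier, counted from the separated molecules, by 3.2 kcal/mol. For the fifth, in electronic energy in the gas phase, the change from B3LYP-D3(BJ)/def2-SVP to ωB97X-D/def2-TZVP//B3LYP-D3(BJ)/def2-SVP raises the barrier, counted from the separated molecules, by 5.6 kcal/mol.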